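`CC(=O)/[CH:6]=[N+:3](/C)[O-:2].COC(=O)CC[C:4]#[CH:9]>>COC(=O)CC[C:4]1=[CH:9][C@H:6](C(C)=O)[N:3](C)[O:2]1`

`CC(=O)/[CH:6]=[N+:3](/C)[O-:2].CCOC(=O)C[C:4]#[CH:9]>>CCOC(=O)C[C:4]1=[CH:9][C@H:6](C(C)=O)[N:3](C)[O:2]1`

The pair shown is made of two reactions of a single class: each time, from left to right as drawn, a 1,3-dipolar cycloaddition of a nitrone to an alkyne.

The single change between the two structures is the group on the methylene carbon attached to C4: a (methoxycarbonyl)methyl group in the (methoxycarbonyl)methyl member, an ethoxycarbonyl group in the ethoxycarbonyl member. Two molecules stand on the left-hand side of each reaction. One is the same nitrone in both members, with a double bond C6-N3, an acetyl group and a hydrogen on C6, a methyl group on N3, and O2 attached to N3; N3 bears a positive formal charge and O2 a negative one. The other is a terminal alkyne with a triple bond C9-C4, a hydrogen on C9 and the methylene carbon on C4. One molecule stands on the right-hand side, with a ring of five atoms running O2, N3, C6, C9, C4. For both members, the new bonds are C6-C9 and O2-C4. C6-N3 drops to a single bond, and C9-C4 is drawn as a double bond in place of the triple bond. The formal charges on N3 and O2 are absent from the right-hand side. The changed group stands on no atom whose bonds change. On the left-hand side it is one carbon removed from the alkyne carbon C4, and on the right-hand side it is one carbon removed from the ring atom C4.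

The four numbers rest on the structures optimised at B3LYP-D3(BJ)/def2-SVP; reaction energies are ranked with their signs, the more negative being the lower, and not ranked at 1.0 kcal/mol or less apart; the four reaction energies are electronic energies, computed for the gas phase; either member's reaction energy is a difference between the separate, relaxed molecules of the two sides: right-hand side less left-hand side.

For the reaction energy at B3LYP-D3(BJ)/def2-SVP the calculation returns -50.7 kcal/mol for the (methoxycarbonyl)methyl member and -50.7 kcal/mol for the ethoxycarbonyl member; the two are the same to the tenth: too close to call.

Taken at B3LYP-D3(BJ)/def2-TZVP, the reaction energy is -42.5 kcal/mol in the (methoxycarbonyl)methyl member's case and -43.6 kcal/mol in the ethoxycarbonyl member's; the ethoxycarbonyl member's reaction energy is the lower of the two, by 1.1 kcal/mol.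

On paper, the ethoxycarbonyl member's reaction forwards and the (methoxycarbonyl)methyl member's backwards add up to an exchange, whose energy is the ethoxycarbonyl member's reaction energy less the (methoxycarbonyl)methyl member's.

The shifts from B3LYP-D3(BJ)/def2-SVP to B3LYP-D3(BJ)/def2-TZVP are +8.2 kcal/mol (the (methoxycarbonyl)methyl member) and +7.1 kcal/mol (the ethoxycarbonyl member): the difference goes from 0.0 kcal/mol to -1.1 kcal/mol, a change of 1.1 kcal/mol.

The count for this class covers 482 pairs built from 461 reactions: 0.6 kcal/mol is the median size of a difference's change, 7.5 kcal/mol that of a reaction energy's shift; in eight pairs out of ten the change is 1.1 kcal/mol or less; ranking is possible at B3LYP-D3(BJ)/def2-SVP for 315 pairs: at B3LYP-D3(BJ)/def2-TZVP the ranking comes out the same in 285, opposite in none, too close to call in 30; this pair was itself counted for the class.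

For one more pair from the class, estimate the difference at B3LYP-D3(BJ)/def2-TZVP by the one at B3LYP-D3(BJ)/def2-SVP; eight times out of ten the two lie within 1.1 kcal/mol; of the 315 ranked pairs the ranking survives in 285; one reaction energy alone shifts by 7.5 kcal/mol in the median, at least double the 0.6 kcal/mol of a difference; the 1.1 kcal/mol reflects how the differences scatter, not how accurate either level is.

For this pair the rule is off by 1.1 kcal/mol, a miss within the 1.1 kcal/mol that covers eight pairs in ten; the call is too close at B3LYP-D3(BJ)/def2-SVP; at B3LYP-D3(BJ)/def2-TZVP the lower reaction energy belongs to the ethoxycarbonyl member.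

How often such an estimate holds was counted on some computed cases of the class; for further cases it may hold less often.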